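`CC[S@@:3](=O)[O:2][CH2:4][C:9]#[C:6]c1ccc([N+](=O)[O-])cc1`

Let me read the drawing first. S3 carries an ethyl group, a doubly bonded oxygen and O2. O2 links S3 to the methylene carbon C4. C4 stands on the alkyne carbon C9, and the other alkyne carbon, C6, bears a nitrophenyl ring. Here is the whole step as drawn: `CC[S@@:3](=O)[O:2][CH2:4][C:9]#[C:6]c1ccc([N+](=O)[O-])cc1>>CC[S@@:3](=O)(=[O:2])[C:6](c1ccc([N+](=O)[O-])cc1)=[C:9]=[CH2:4]`.

As drawn, from left to right, this step is a [2,3] rearrangement of a propargyl sulfinate to an allenyl sulfone.

Now the bonds. C6-S3 forms. C4-O2 breaks. O2-S3 rises to a double bond. C9-C4 rises to a double bond. C6-C9 drops from a triple to a double bond. On the right, C6 carries the sulfur and the nitrophenyl ring, and C4 ends as a methylene end.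

At the saddle point, S3, O2, C4, C9 and C6 make a ring of five atoms. That structure and the minima on both sides were optimised at B3LYP-D3(BJ)/def2-SVP in the gas phase. Every other level here is a single point on those same structures. I have three questions. How high is the barrier at each level? What separates the two ends of the path at each level? How far does each barrier lie from the one at the geometry's own level?

I fix my bookkeeping before any number: energies are given in electronic energy at B3LYP-D3(BJ)/def2-SVP in the gas phase, unless something else is named, and a barrier is counted from the minimum at the reactant end of the path.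

I begin at home, where the step costs a barrier of 30.3 kcal/mol at B3LYP-D3(BJ)/def2-SVP in the gas phase, in electronic energy, above the minimum at the reactant end of the path. The structures stay put now, and I go through the levels name by name. First comes a barrier of 36.1 kcal/mol at B3LYP/def2-SVP//B3LYP-D3(BJ)/def2-SVP in the gas phase, in electronic energy, above the minimum at the reactant end of the path. With another basis set, I get a barrier of 34.0 kcal/mol at B3LYP/6-31G(d)//B3LYP-D3(BJ)/def2-SVP in the gas phase, in electronic energy, above the minimum at the reactant end of the path. The next name brings a barrier of 26.0 kcal/mol at PBE0-D3(BJ)/def2-SVP//B3LYP-D3(BJ)/def2-SVP in the gas phase, in electronic energy, above the minimum at the reactant end of the path. The last name comes with two basis sets. One yields a barrier of 31.0 kcal/mol at ωB97X-D/def2-SVP//B3LYP-D3(BJ)/def2-SVP in the gas phase, in electronic energy, above the minimum at the reactant end of the path. The other yields a barrier of 31.4 kcal/mol at ωB97X-D/6-311+G(d,p)//B3LYP-D3(BJ)/def2-SVP in the gas phase, in electronic energy, above the minimum at the reactant end of the path.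

Now the two ends of the path. At home I find a -0.6 kcal/mol reaction energy at B3LYP-D3(BJ)/def2-SVP in the gas phase, in electronic energy, between the minima at the two ends of the path. In the same sequence, the first entry is a 5.6 kcal/mol reaction energy at B3LYP/def2-SVP//B3LYP-D3(BJ)/def2-SVP in the gas phase, in electronic energy, between the minima at the two ends of the path. Then I have a 1.4 kcal/mol reaction energy at B3LYP/6-31G(d)//B3LYP-D3(BJ)/def2-SVP in the gas phase, in electronic energy, between the minima at the two ends of the path. The next name brings a -4.2 kcal/mol reaction energy at PBE0-D3(BJ)/def2-SVP//B3LYP-D3(BJ)/def2-SVP in the gas phase, in electronic energy, between the minima at the two ends of the path. The last name yields a -1.7 kcal/mol reaction energy at ωB97X-D/def2-SVP//B3LYP-D3(BJ)/def2-SVP in the gas phase, in electronic energy, between the minima at the two ends of the path. Its second basis set yields a -3.0 kcal/mol reaction energy at ωB97X-D/6-311+G(d,p)//B3LYP-D3(BJ)/def2-SVP in the gas phase, in electronic energy, between the minima at the two ends of the path.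

Last question: the distance of each barrier from home, in that same sequence. I start with the first name: with B3LYP-D3(BJ)/def2-SVP as the reference, B3LYP/def2-SVP//B3LYP-D3(BJ)/def2-SVP gives a barrier, counted from the minimum at the reactant end of the path, that is 5.8 kcal/mol higher, in electronic energy in the gas phase. Its other basis set comes next: with B3LYP-D3(BJ)/def2-SVP as the reference, B3LYP/6-31G(d)//B3LYP-D3(BJ)/def2-SVP gives a barrier, counted from the minimum at the reactant end of the path, that is 3.7 kcal/mol higher, in electronic energy in the gas phase (this shift includes the effect of dropping the dispersion correction). Turning to the next name, with B3LYP-D3(BJ)/def2-SVP as the reference, PBE0-D3(BJ)/def2-SVP//B3LYP-D3(BJ)/def2-SVP gives a barrier, counted from the minimum at the reactant end of the path, that is 4.3 kcal/mol lower, in electronic energy in the gas phase. For the last name, with B3LYP-D3(BJ)/def2-SVP as the reference, ωB97X-D/def2-SVP//B3LYP-D3(BJ)/def2-SVP moves the barrier, counted from the minimum at the reactant end of the path, by no more than 0.7 kcal/mol, which counts as about the same, in electronic energy in the gas phase. With its second basis set, with B3LYP-D3(BJ)/def2-SVP as the reference, ωB97X-D/6-311+G(d,p)//B3LYP-D3(BJ)/def2-SVP gives a barrier, counted from the minimum at the reactant end of the path, that is 1.1 kcal/mol higher, in electronic energy in the gas phase. Outside that comparison, ωB97M-V/def2-TZVP, which benchmarks usually find more accurate, gives this step a barrier of 26.2 kcal/mol and a reaction energy of -12.5 kcal/mol on the same geometries.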